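`F[C:4]([CH:6]=[CH2:7])=[CH2:2].O=C1C=CC(=O)[CH:5]=[C:8]1F`

The bonds change within a ring of six atoms, C2, C4, C6, C7, C8 and C5, and the transition state is endo. The diene `F[C:4]([CH:6]=[CH2:7])=[CH2:2]` contributes C2, C4, C6 and C7, with fluorine on C4. The quinone `O=C1C=CC(=O)[CH:5]=[C:8]1F` contributes C5 and the fluorine-bearing C8. C7-C8 forms and C2-C5 forms. C7-C6 drops to a single bond, C4-C2 drops to a single bond, C8-C5 drops to a single bond, and C6-C4 rises to a double bond. The product is `O=C1C=CC(=O)[C@@]2(F)CC=C(F)C[C@@H]12`, in which a new six-membered ring is fused to the ring of the quinone.

How high is the barrier of this step, and how far does the answer depend on the kind of energy and on the starting point of the count? A convention comes first: barriers are counted from the separated molecules; unless something else is named they are given in electronic energy, in the gas phase, at ωB97M-V/def2-TZVP//B3LYP-D3(BJ)/def2-SVP. Under this convention the saddle point has a barrier in electronic energy above the separated molecules at ωB97M-V/def2-TZVP//B3LYP-D3(BJ)/def2-SVP in the gas phase that comes to 17.3 kcal/mol.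

The kinds of energy are taken in turn. With the vibrational ground state included, going from electronic energy to electronic energy with zero-point energy at B3LYP-D3(BJ)/def2-SVP in the gas phase raises the barrier, counted from the separated molecules, by 1.3 kcal/mol. As for thermal terms, going from electronic energy to enthalpy at B3LYP-D3(BJ)/def2-SVP in the gas phase moves the barrier, counted from the separated molecules, by 0.6 kcal/mol, which counts as about the same. The next kind is the harmonic free energy, for which the calculation finds a barrier in free energy (harmonic, 1 atm) above the separated molecules at ωB97M-V/def2-TZVP//B3LYP-D3(BJ)/def2-SVP in the gas phase that comes to 32.3 kcal/mol. The treatment of low modes after Grimme places the entropy of each vibration between that of a harmonic oscillator and that of a free rotor, closer to the rotor the softer the vibration is, while zero-point energy and enthalpy stay harmonic. With this treatment the step has a barrier in free energy (low modes after Grimme, 1 atm) above the separated molecules at ωB97M-V/def2-TZVP//B3LYP-D3(BJ)/def2-SVP in the gas phase that comes to 32.7 kcal/mol. What does the standard state do to this number? The computed answer is a barrier in free energy (low modes after Grimme, 1 M) above the separated molecules at ωB97M-V/def2-TZVP//B3LYP-D3(BJ)/def2-SVP in the gas phase that comes to 30.8 kcal/mol.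

The second matter is the starting point of the count. The two partners form a complex, which is a zero of its own. From there the same saddle point has a barrier in electronic energy above the complex of the two partners at ωB97M-V/def2-TZVP//B3LYP-D3(BJ)/def2-SVP in the gas phase that comes to 20.7 kcal/mol. In free energy, the corresponding value is a barrier in free energy (low modes after Grimme, 1 M) above the complex of the two partners at ωB97M-V/def2-TZVP//B3LYP-D3(BJ)/def2-SVP in the gas phase that comes to 23.5 kcal/mol. How far apart do the two zeros lie at the level of the geometry? There, counted from the complex of the two partners the barrier in electronic energy at B3LYP-D3(BJ)/def2-SVP in the gas phase is 5.3 kcal/mol higher than counted from the separated molecules. One caution: in a basis of this size each partner borrows the other's basis functions once the two are close, which lowers the complex and the transition state by a few kcal/mol against the separated molecules (basis-set superposition).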